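Student: Can you walk me through this reaction, bond by bond, from left to right: `[CH:9]#[N+:1][O-:8].CCN(C)[C:5]#[N:4]>>CCN(C)[c:5]1[o:8][n:1][cH:9][n:4]1`?

Tutor: Gladly, and we begin with the bonds that have to be made. C9-N4 forms and O8-C5 forms, and these are the two new bonds in the drawing. Each of them joins an end of one reactant to an end of the other: C9 reaches N4, and O8 reaches C5. No atom loses a neighbour in the drawing.

Now read the left side atom by atom. One molecule has C9 with its hydrogen and a triple bond to N1, and N1 holds O8; the formal charges are plus on N1 and minus on O8. The other molecule has a triple bond between C5 and N4, and C5 also bears an amino nitrogen with an ethyl and a methyl group. That amino group stays on C5 from left to right, and the hydrogen stays on C9. The product is one ring of five atoms, and it carries no formal charges. In that ring, C9-N1 and N4-C5 are each drawn as a double bond, and N1-O8 is drawn as a single bond.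

The step drawn here, read from left to right, is a 1,3-dipolar cycloaddition of a nitrile oxide to a nitrile.

The path has a single stage. We can follow that path from the reactant end to the product end and stop wherever something is open.

Where on the path does the transition state lie? The transition state lies at 21% of the stretch of the path in which the bonds change.

To speak of energies and bonds, we need two conventions. Unless something else is named, an energy here is an electronic energy at B3LYP-D3(BJ)/def2-SVP in the gas phase, and a barrier is counted from the complex of the two partners. By bond order is meant the Wiberg bond order in the IAO basis, by charge the IAO charge.

How high is the transition state? The climb comes out as a 17.5 kcal/mol barrier in electronic energy above the complex of the two partners at B3LYP-D3(BJ)/def2-SVP in the gas phase, beside a 20.2 kcal/mol barrier in electronic energy above the complex of the two partners at ωB97M-V/def2-TZVP//B3LYP-D3(BJ)/def2-SVP in the gas phase.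

How far have the bond changes come there? Judged by how far the bond changes have come at the transition state, 20% on average (under 40% early, over 60% late), the transition state is early; the per cent of the stretch says where it lies on the way, which is another measure.

Watch the atoms C9 and N4, then O8 and C5, and you find that at 24% of the stretch of the path in which the bonds change the electronic energy at B3LYP-D3(BJ)/def2-SVP in the gas phase is 17.3 kcal/mol above the complex of the two partners, with C9-N4 at 1.93 Å (bond order 0.40), O8-C5 at 2.50 Å (0.17).

Do the two new bonds change together or one after the other? Along the path O8-C5 lags behind C9-N4. C9-N4 reaches half of its change at 35% of the stretch of the path in which the bonds change, and O8-C5 reaches half of its change at 66% of that stretch.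

Look once more at C9-N4 and O8-C5: at 97% of the stretch of the path in which the bonds change the electronic energy at B3LYP-D3(BJ)/def2-SVP in the gas phase is 44.6 kcal/mol below the complex of the two partners, with C9-N4 at 1.38 Å (bond order 1.21), O8-C5 at 1.49 Å (0.99).

The point at 97% of that stretch is not the path's end: its energy stands 12.0 kcal/mol above the minimum at the product end of the path. The calculation gives a -56.6 kcal/mol reaction energy in electronic energy between the minima at the two ends of the path at B3LYP-D3(BJ)/def2-SVP in the gas phase.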